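`CCC(=O)[C:8]#[N+:1][S-:6].CC(C)(C)[C:9]#[CH:2]`

The propanoyl group sits directly on C8, at one end of the chain of C8, N1 and S6, and that chain carries a formal positive charge on N1 and a formal negative charge on S6. In the alkyne, a tert-butyl group sits on C9, and C2 carries a hydrogen. The step joins the two molecules as `CCC(=O)[C:8]#[N+:1][S-:6].CC(C)(C)[C:9]#[CH:2]>>CCC(=O)[c:8]1[n:1][s:6][cH:2][c:9]1C(C)(C)C`. The step drawn here, read from left to right, is a 1,3-dipolar cycloaddition of a nitrile sulfide to an alkyne. C8-C9 and S6-C2 are the two new bonds. The product is a five-membered ring with the tert-butyl and propanoyl groups on neighbouring carbons.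

From the structures one would expect this dipole to be high in energy and ready to react with a simple alkyne. The forecaster reasoned that the propanoyl group would pull electron density out of the dipole and help the pairing with the alkyl-substituted alkyne. It expected the tert-butyl group to add some cost because the approach should swing it toward the propanoyl group. The forecaster reasoned that two sigma bonds replacing two pi bonds and a new aromatic ring should release energy. It expected the neighbouring tert-butyl and acyl groups to trim that release slightly.

To put numbers on the step, the level is ωB97M-V/def2-TZVP//B3LYP-D3(BJ)/def2-SVP in the gas phase and the energies are given in electronic energy, unless something else is named; a barrier is counted from the separated molecules. The calculation finds a barrier of 13.6 kcal/mol in electronic energy above the separated molecules at ωB97M-V/def2-TZVP//B3LYP-D3(BJ)/def2-SVP in the gas phase. The blind forecast of 15.0 kcal/mol for the barrier in electronic energy above the separated molecules at ωB97M-V/def2-TZVP//B3LYP-D3(BJ)/def2-SVP in the gas phase lies 1.4 kcal/mol over the calculated value and counts as a hit.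

The same climb can be counted another way. The same saddle point carries a barrier of 19.2 kcal/mol in electronic energy above the complex of the two partners at ωB97M-V/def2-TZVP//B3LYP-D3(BJ)/def2-SVP in the gas phase. The gap between the two starting points can also be read at the level that supplied the geometries. Counted from the complex of the two partners the barrier in electronic energy at B3LYP-D3(BJ)/def2-SVP in the gas phase is 7.4 kcal/mol higher than counted from the separated molecules. Keep basis-set superposition in mind: with a double-zeta basis, partners that sit close use each other's basis functions, so the complex and the saddle point both come out a few kcal/mol too low relative to the separated molecules.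

The next question is how much the number depends on the level of theory. Keeping the structures of the saddle point and of the minima on both sides as B3LYP-D3(BJ)/def2-SVP gave them, the barrier in electronic energy above the separated molecules in the gas phase is 8.5 kcal/mol at B3LYP-D3(BJ)/def2-SVP, 7.6 kcal/mol at B3LYP-D3(BJ)/6-31G(d), 11.3 kcal/mol at B3LYP-D3(BJ)/def2-TZVP, 12.8 kcal/mol at M06-2X/6-31G(d) and 13.6 kcal/mol at ωB97M-V/def2-TZVP. Taken one at a time, going from B3LYP-D3(BJ)/def2-SVP to B3LYP-D3(BJ)/6-31G(d)//B3LYP-D3(BJ)/def2-SVP, in electronic energy in the gas phase, moves the barrier, counted from the separated molecules, by 0.9 kcal/mol, which counts as about the same. Next, going from B3LYP-D3(BJ)/def2-SVP to B3LYP-D3(BJ)/def2-TZVP//B3LYP-D3(BJ)/def2-SVP, in electronic energy in the gas phase, raises the barrier, counted from the separated molecules, by 2.8 kcal/mol. Finally, going from B3LYP-D3(BJ)/def2-SVP to M06-2X/6-31G(d)//B3LYP-D3(BJ)/def2-SVP, in electronic energy in the gas phase, raises the barrier, counted from the separated molecules, by 4.3 kcal/mol.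

What remains is where the step leads. The path delivers a -82.4 kcal/mol reaction energy in electronic energy between the minima at the two ends of the path at ωB97M-V/def2-TZVP//B3LYP-D3(BJ)/def2-SVP in the gas phase. The same path shows a -74.2 kcal/mol reaction energy in electronic energy between the minima at the two ends of the path at B3LYP-D3(BJ)/def2-SVP in the gas phase. The two sides show a -88.9 kcal/mol reaction energy in electronic energy between the separate, relaxed molecules of the two sides at ωB97M-V/def2-TZVP//B3LYP-D3(BJ)/def2-SVP in the gas phase. For the overall energy change, the blind forecast of -66.0 kcal/mol for the reaction energy in electronic energy between the separate, relaxed molecules of the two sides at ωB97M-V/def2-TZVP//B3LYP-D3(BJ)/def2-SVP in the gas phase lies 22.9 kcal/mol over the calculated value.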